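`C[N-:5][N+:7]#[C:9]C(F)(F)F.C[C:1](C=O)=[CH2:4]`

Read the drawings first. One partner is `C[N-:5][N+:7]#[C:9]C(F)(F)F`, the same in both reactions: N5 carries a methyl group and a formal negative charge, N7 carries a formal positive charge, and C9 carries the trifluoromethyl group. The other partner is an alkene with a terminal methylene, C4, double-bonded to C1. In the formyl member it is `[CH2:4]=[C:1](C)C=O`, with a methyl group and a formyl group on C1. In the methyl member it is `[CH2:4]=[C:1](C)C`, with two methyl groups on C1. Two new bonds are drawn, C9-C1 and N5-C4. The products `C[N:5]1[CH2:4][C@:1](C)(C=O)[C:9](C(F)(F)F)=[N:7]1` and `C[N:5]1[CH2:4][C:1](C)(C)[C:9](C(F)(F)F)=[N:7]1` each hold a ring of five atoms. The one change, a formyl group in place of a methyl group, sits directly on C1, an atom that gains a bond. C4 is its neighbour.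

The forecaster reasoned that conjugation with the formyl group would stabilize the partial negative charge developing on C1 as N5 attacks C4. The forecaster thought two methyl groups would offer no such electronic help. It expected the formyl member to have the lower barrier. The forecaster expected the margin to stay moderate because the partner with the trifluoromethyl group should itself be electron-poor.

What follows is electronic energy at ωB97M-V/def2-TZVP on geometries from B3LYP-D3(BJ)/def2-SVP in the gas phase wherever nothing else is named, with each barrier counted from the separated molecules. The blind forecast that the formyl member would have the lower barrier holds: the barrier in electronic energy above the separated molecules at ωB97M-V/def2-TZVP//B3LYP-D3(BJ)/def2-SVP in the gas phase for the formyl member, 6.8 kcal/mol, is lower than that for the methyl member, 9.3 kcal/mol. As to the size of the gap, the blind forecast of 4.0 kcal/mol for the gap by which the formyl member would lie below the other, both barriers taken in electronic energy above the separated molecules at ωB97M-V/def2-TZVP//B3LYP-D3(BJ)/def2-SVP in the gas phase, came out 1.5 kcal/mol too large, which counts as a hit. With the formyl group on C1, the barrier in electronic energy above the separated molecules at ωB97M-V/def2-TZVP//B3LYP-D3(BJ)/def2-SVP in the gas phase of the formyl member lies 2.5 kcal/mol below that of the methyl member.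

Now each transition state, one bond at a time. The changed group stands on C1. The bond to ask about next is C9-C1. In the optimised structures, C9-C1 at the transition state of the formyl member, 2.43 Å, is longer than that bond at the transition state of the methyl member, 2.36 Å. Bond orders are Wiberg bond orders in the IAO basis, at B3LYP-D3(BJ)/def2-SVP. How far has that bond come? C9-C1 has made 19% of its change in bond order at the transition state of the formyl member, and C9-C1 has made 24% of its change in bond order at the transition state of the methyl member.

The other new bond is N5-C4. Its carbon, C4, is the methylene end of the alkene. N5-C4 at the transition state of the methyl member, 2.42 Å, is longer than that bond at the transition state of the formyl member, 2.30 Å. In bond order, the share of its change in bond order that N5-C4 has made at the transition state of the methyl member, 22%, and that at the transition state of the formyl member, 25%, are about the same. As for the position on the path, the transition state is early in both members.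

Where does the step end? In the calculation, the reaction energy in electronic energy between the separate, relaxed molecules of the two sides at ωB97M-V/def2-TZVP//B3LYP-D3(BJ)/def2-SVP in the gas phase for the formyl member, -68.1 kcal/mol, is higher than that for the methyl member, -73.0 kcal/mol. For comparison, the barrier in electronic energy above the separated molecules at B3LYP-D3(BJ)/def2-SVP in the gas phase for the formyl member, 1.4 kcal/mol, is lower than that for the methyl member, 3.9 kcal/mol.

And the barrier and the N5-C4 distance at the transition state?

In this pair the lower barrier in electronic energy above the separated molecules at ωB97M-V/def2-TZVP//B3LYP-D3(BJ)/def2-SVP in the gas phase goes with the shorter N5-C4 distance at the transition state.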